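`N#C[C@:7]12[CH:2]=[CH:6][C@H:5]([CH2:4][CH2:10]1)[C:8](C#N)=[CH:1]2`

Structures first. The bicycle has two bridgeheads, C7 and C5. C7 carries a cyano group and C5 carries a hydrogen. The second cyano group sits on C8, right next to C5. Three bridges join the bridgeheads. C2 and C6 share a double bond in one, and C1 and C8 share a double bond in another. The third is saturated: two methylene carbons, with C10 on C7 and C4 on C5.

The reaction as drawn: `N#C[C@:7]12[CH:2]=[CH:6][C@H:5]([CH2:4][CH2:10]1)[C:8](C#N)=[CH:1]2>>N#C[c:7]1[cH:2][cH:6][cH:5][c:8](C#N)[cH:1]1.[CH2:4]=[CH2:10]`.

The step drawn here, read from left to right, is a retro-Diels-Alder loss of an alkene from a bicyclooctadiene to an arene.

Two bonds break, C7-C10 and C5-C4, and C4-C10 rises to a double bond, so C4 and C10 leave as ethylene. The six-membered ring C7, C2, C6, C5, C8, C1 stays behind, with C1 between the two cyano-bearing carbons.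

From the structures, the forecaster reasoned that the cyano group on C7 would stabilise radical or carbanion character there better than the hydrogen on C5 could. C7-C10 should then stretch ahead of C5-C4. It expected one transition state and no intermediate, with both bonds lengthening in a single stage. The forecaster argued that so strongly downhill a step should have a transition state resembling the reactant, which would make it early. For the barrier, the forecaster thought that forming the benzene ring should lower it and that the cyano group on C7 should help.

Now the calculation. Unless the sentence names something else, read every energy as electronic energy at B3LYP-D3(BJ)/def2-SVP in the gas phase and every barrier as measured from the minimum at the reactant end of the path. The charges are IAO charges and the bond orders are of Wiberg's kind, in the IAO basis.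

Look at C7-C10 and C5-C4 on the climb: the point at 27% of the stretch of the path in which the bonds change has an electronic energy at B3LYP-D3(BJ)/def2-SVP in the gas phase of 21.1 kcal/mol above the minimum at the reactant end of the path, with 2.05 Å for C7-C10 (bond order 0.62), 1.80 Å for C5-C4 (0.77).

Where does the transition state lie? 46% of the stretch of the path in which the bonds change lies before the transition state.

How far have the breaking bonds got at that point? The blind forecast that the transition state would be early does not hold: at the transition state the two breaking bonds stand, on average, at 51% of their change in bond order; under 40% counts as early and over 60% as late, so it is central; the per cent of the stretch measures something else, the place on the way.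

For the height of the saddle point, the second functional offers a barrier that comes to 34.4 kcal/mol above the minimum at the reactant end of the path, in electronic energy at ωB97M-V/def2-TZVP//B3LYP-D3(BJ)/def2-SVP in the gas phase. The path's own energies carry a barrier that comes to 26.7 kcal/mol above the minimum at the reactant end of the path, in electronic energy at B3LYP-D3(BJ)/def2-SVP in the gas phase. The blind forecast of 33.0 kcal/mol for the barrier in electronic energy above the minimum at the reactant end of the path at B3LYP-D3(BJ)/def2-SVP in the gas phase proved 6.3 kcal/mol too high.

Do C7-C10 and C5-C4 change together or one after the other? C7-C10 has made half of its change by 41% of the stretch of the path in which the bonds change, and C5-C4 has made half of its change by 49% of that stretch. The blind forecast that C7-C10 would change before C5-C4 along the path has the numbers leaning in its favour: they put C7-C10 ahead, though not by enough on every measure for a firm call.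

On the shape of the path, the forecast that the path would run in one stage holds: the path runs in one stage.

Now C7-C10 and C5-C4 again, past the saddle point: the point at 73% of the stretch of the path in which the bonds change has an electronic energy at B3LYP-D3(BJ)/def2-SVP in the gas phase of 18.3 kcal/mol above the minimum at the reactant end of the path, with 2.44 Å for C7-C10 (bond order 0.14), 2.31 Å for C5-C4 (0.18).

At 73% of that stretch the path is not yet at its end: the energy there lies 24.7 kcal/mol above the minimum at the product end of the path. The step shows a -6.4 kcal/mol reaction energy between the minima at the two ends of the path, in electronic energy at B3LYP-D3(BJ)/def2-SVP in the gas phase.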